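Which bonds change in `O=[S:8]1(=O)[CH2:5][CH:7]=[CH:4][C:2](F)=[CH:6][CH2:9]1>>O=[S:8]=O.F/[C:2](=[CH:4]/[CH:7]=[CH2:5])[CH:6]=[CH2:9]`, and how far does its barrier depend on the calculation?

The bonds to break are C5-S8 and C9-S8, and the drawing shows no new connection between atoms. The step drawn here, read from left to right, is a cheletropic loss of sulfur dioxide from a 2,7-dihydrothiepine 1,1-dioxide to a hexa-1,3,5-triene whose middle double bond is cis along the chain. Start with the reactant, `O=[S:8]1(=O)[CH2:5][CH:7]=[CH:4][C:2](F)=[CH:6][CH2:9]1`: its seven-membered ring holds the sulfur S8, which carries two oxygens and is bonded to the methylene carbons C5 and C9. Between those two carbons run C7 and C4, joined by a double bond, and C2 and C6, joined by another; C2 carries the fluorine, and C7, C4 and C6 carry one hydrogen each. As drawn, C5-C7 rises to a double bond, C4-C2 rises to a double bond and C6-C9 rises to a double bond; C7-C4 drops to a single bond and C2-C6 drops to a single bond. The new molecule is an open chain of six carbons, with C5 and C9 as methylene ends and the fluorine on the middle double bond, and S8 leaves with its two oxygens as sulfur dioxide.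

On geometries from B3LYP-D3(BJ)/def2-SVP throughout: electronic energies in the gas phase, with barriers from the reactant at its lowest located minimum. From B3LYP-D3(BJ)/def2-SVP to ωB97M-V/def2-TZVP this step's barrier goes from 19.5 kcal/mol to 36.4 kcal/mol: by +16.9 kcal/mol. In its class, 109 steps computed alike, the same change comes to +16.9 kcal/mol in the median and to between +16.1 kcal/mol and +17.3 kcal/mol in eight of ten: this step lies inside that span. For a next step computed alike expect the barrier at ωB97M-V/def2-TZVP within 0.8 kcal/mol of its barrier at B3LYP-D3(BJ)/def2-SVP plus the class's median: of the steps counted, eight of ten or more bear that out. Taken as it is, this step's barrier at B3LYP-D3(BJ)/def2-SVP misses the one at ωB97M-V/def2-TZVP by 16.9 kcal/mol; adding the median gives 36.4 kcal/mol and leaves 0.0 kcal/mol: within the allowance. The 109 steps counted include this step.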